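`O=C[C@H:7]([C:4]#[CH:1])[O:6][CH:5]=[CH2:9]`

Six atoms carry all the bond changes in this case: C1, C4, C7, O6, C5 and C9, which at the transition state form a ring of six atoms, with the formyl group on C7 turned s-cis to the forming C7-C4 double bond. The reactant is `O=C[C@H:7]([C:4]#[CH:1])[O:6][CH:5]=[CH2:9]`. In it C7 holds three groups besides its hydrogen: a formyl group, the ethynyl unit made of C4 and C1, and the oxygen O6 of a vinyl ether whose two carbons are C5 and C9. The product is `O=C[CH:7]=[C:4]=[CH:1][CH2:9][CH:5]=[O:6]`, an allene flanked by two aldehyde groups.

Reading the two structures against each other gives the bookkeeping. C9-C1 forms, joining the methylene end of the vinyl ether to the terminal carbon of the alkyne. O6-C7 breaks. Around the ring the remaining four bonds shift their order. C5-O6 rises to a double bond and becomes the new aldehyde carbonyl. C7-C4 rises to a double bond. C9-C5 drops to a single bond. C4-C1, a triple bond in the reactant, ends as the second double bond of the allene. The formyl group on C7 is drawn the same on both sides of the arrow.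

The structures leave several things open. Where along the path does the transition state lie? How do C9-C1 and O6-C7 stand when the energy is at its top? Do the bonds change in one stage or in several? And how high is the barrier?

Two conventions are needed to follow the path: bond orders are Wiberg bond orders in the IAO basis and charges are IAO charges. For the energies, unless something else is named, an energy here is an electronic energy at B3LYP-D3(BJ)/def2-SVP in the gas phase, and a barrier is counted from the minimum at the reactant end of the path.

The place to begin is close to the start of the stretch, with attention on the distance between C9 and C1 and on the carbon-oxygen bond at C7. In the calculation, at 3% of the stretch of the path in which the bonds change the electronic energy at B3LYP-D3(BJ)/def2-SVP in the gas phase is 16.0 kcal/mol above the minimum at the reactant end of the path, with C9-C1 at 2.73 Å (bond order 0.04), O6-C7 at 1.48 Å (0.86).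

The next thing to look at is the top of the profile, with the same two bonds in view. There, at 37% of that stretch the energy is 25.9 kcal/mol, with C9-C1 at 2.40 Å (bond order 0.24), O6-C7 at 1.86 Å (0.48). As to its place, the transition state comes at 37% of the stretch of the path in which the bonds change, and judged by how far the bond changes have come, the transition state is early.

On the relative standing of the two bonds, at the transition state, O6-C7 is further along than C9-C1. The computed bond orders locate each midpoint: O6-C7 reaches half of its change at 38% of the stretch of the path in which the bonds change, and C9-C1 reaches half of its change at 57% of that stretch. On the question of stages, along the path the bonds change in one stage.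

What remains is the height of the climb. The path's own profile yields a barrier in electronic energy above the minimum at the reactant end of the path at B3LYP-D3(BJ)/def2-SVP in the gas phase that comes to 25.9 kcal/mol. A single-point evaluation on the same geometries yields a barrier in electronic energy above the minimum at the reactant end of the path at ωB97M-V/def2-TZVP//B3LYP-D3(BJ)/def2-SVP in the gas phase that comes to 31.6 kcal/mol.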